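Take the drawn structure first. `[Rh+2:1]<-1<-2<-3<-4(<-[n:4]5c6ccccc6ncc5-c5[cH:6]c(ccc5)C(C)(C)C)(<-[c]5([c]4([c]3(C)[c]2([c-]51C)C)C)C)[O:2]C(=[O:3])C>>[Rh+2:1]<-1<-2<-3<-4<-5(<-[O:2]=C(C)[OH:3])([c:6]6c(C(C)(C)C)cccc6-c6[n:4]1c1c(cccc1)nc6)<-[c]1(C)[c]5([c]2(C)[c-]4([c]31C)C)C` Begin at the tert-butyl group on the benzene ring. Step along that ring to C6, which carries H6. The next ring carbon joins the quinoxaline at the carbon beside N4, and N4 lends its electrons to Rh1. What else sits on the metal? In the starting complex Rh1 bears pentamethylcyclopentadienyl and acetate. Geometries and energies come from OrbMol v2, a neural network potential. In the acetate, O2 is bonded to Rh1 and O3 is the carbonyl oxygen. At the start C6 touches Rh1, although the drawing gives no bond. The start is the form with one arm of the carboxylate free, and the cost of reaching it from the chelate is not counted. The whole bears one positive charge, and no counterion was included. The step is a carbon-hydrogen cleavage at rhodium in which a bound carboxylate takes the hydrogen. In the drawing Rh1-C6 and H6-O3 form while C6-H6 breaks.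

A forecaster saw a note on the starting form, the drawing and the kind of step, and no number. The forecaster reasoned that the positive, electron-poor metal would acidify the C6-H6 bond once C6 leaned onto it, with O3 waiting nearby as an internal base for a concerted proton shift. With C6 already touching the metal, much of the cost of bringing the arene in seemed paid, which pointed to a modest barrier. The tert-butyl group beside C6 stood out: as the aryl ring turned into plane to complete the metallacycle, that group would be pressed toward the methyls of the cyclopentadienyl ring, and this strain was judged to grow along the path and lift both the saddle point and the end above an unhindered case. The end gained a strong metal-aryl bond but traded anionic acetate for acetic acid held through its carbonyl oxygen, an exchange the forecaster took as roughly even until the clash tipped it slightly uphill. The saddle point was pictured as fairly late in metal-carbon contact, with the bond from Rh1 to C6 stretched by bulk and C6-H6 clearly elongated.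

Now turn to the calculation. OrbMol v2 aims to copy ωB97M-V/def2-TZVPD, and a small network taught at this level on like steps corrected its electronic energies. How far does the carbon travel? Rh1-C6 moves from 2.63 Å at the start to 2.27 Å at the saddle point and to 2.11 Å at the end. For Rh1-C6 at the saddle the forecast came to 2.24 Å, 0.03 Å too short. And the hydrogen? At the start C6-H6 is 1.09 Å, at the saddle point 1.39 Å. The guess for C6-H6 at the saddle, 1.34 Å, lay 0.05 Å too short. H6-O3 is 1.27 Å at the saddle and 0.99 Å at the end. What do the other contacts at the metal do? Rh1-O2 is 2.05 Å at the start, 2.11 Å at the saddle and 2.18 Å at the end. At the transition state Rh1-N4 stands at 2.10 Å; it is 2.13 Å at the start and 2.08 Å at the end. The angle N4-Rh1-C6 is 77° in the transition structure and 79° at the end. The angle O2-Rh1-C6 measures 98° at the saddle. What does the step cost you? Numbers mean gas-phase electronic energy, measured from the starting form. The path climbs a 12.2 kcal/mol barrier. The barrier comes from one starting conformer. The guess for the barrier, 10.5 kcal/mol, came out 1.7 kcal/mol too low. The end lies 2.5 kcal/mol above the start. The guess for the end minus the start, 3.0 kcal/mol, proved 0.5 kcal/mol too high. That leaves 9.7 kcal/mol for the reverse step. Zero-point energy is left out of the electronic energies, and a hydrogen moves in this step.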